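`N#C[C:7]([CH:3]=[CH2:1])=[CH2:8].C1CC1[CH:4]=[S:5]`

Exam question: which bonds change in this step, and how high is its barrier?

The ring of six reacting atoms at the saddle point runs through C1, C3, C7, C8, S5 and C4, and these atoms are labelled in the reaction as drawn: `N#C[C:7]([CH:3]=[CH2:1])=[CH2:8].C1CC1[CH:4]=[S:5]>>N#C[C:7]1=[CH:3][CH2:1][C@@H:4](C2CC2)[S:5][CH2:8]1`. The step drawn here, read from left to right, is a hetero-Diels-Alder reaction of a diene with a thiocarbonyl compound.

The diene `[CH2:1]=[CH:3][C:7](=[CH2:8])C#N` is a chain of four carbons: C1 and C8 are its methylene ends, joined through C3 and C7. C3 carries one hydrogen, and C7 carries the cyano group. The thiocarbonyl compound `[S:5]=[CH:4]C1CC1` has a carbon-sulfur double bond, C4-S5, and C4 carries one hydrogen and the cyclopropyl group. Two bonds form: C1-C4 joins a methylene end to the thiocarbonyl carbon, and C8-S5 joins the other methylene end to sulfur. C4-S5 drops to a single bond. C1-C3 and C7-C8 each drop to a single bond, and C3-C7 rises to a double bond. The product `N#C[C:7]1=[CH:3][CH2:1][C@@H:4](C2CC2)[S:5][CH2:8]1` has a new six-membered ring of five carbons and one sulfur, with the cyano group on C7 and the cyclopropyl group on C4, now a stereocentre.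

The two barriers told here count from the separated molecules; in this class two molecules meet at the saddle point; all at B3LYP-D3(BJ)/def2-SVP in the gas phase, the geometries and harmonic frequencies too. Vibrations keep half a quantum each even at absolute zero: the zero-point energy; its change on the way to the saddle point goes into the barrier. In electronic energy the barrier is 4.4 kcal/mol, with zero-point energy 5.9 kcal/mol: this step's correction comes to +1.5 kcal/mol. The corrections of 148 counted steps of the class have a median of +1.4 kcal/mol; four fifths lie from +0.9 kcal/mol to +1.8 kcal/mol; the step told here lies inside that range. An estimate for a further step of the class: its electronic barrier and 1.4 kcal/mol on top, give or take 0.5 kcal/mol; at least four counted steps in five bear that out. Here: 4.4 kcal/mol plus 1.4 kcal/mol makes 5.8 kcal/mol, against 5.9 kcal/mol computed: 0.1 kcal/mol apart, inside the margin.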